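Bonds to make and break in `c1ccc(-[c:6]2nc[cH:4][n:8][n:5]2)cc1.CC(=O)[C:7]#[CH:9]>>CC(=O)[c:7]1[c:6](-c2ccccc2)nc[cH:4][cH:9]1.[N:8]#[N:5]`: C6-C7 and C4-C9 form, while C6-N5 and N8-C4 break. The step drawn here, read from left to right, is a Diels-Alder reaction of a triazine or pyridazine with an alkyne in which dinitrogen leaves in the same kinetic step. From the saddle point the path followed at this level leads down to the aromatic ring and dinitrogen and passes the bicyclic adduct's geometry without stopping at a minimum.

On the left stands the triazine `c1ccc(-[c:6]2nc[cH:4][n:8][n:5]2)cc1`, a six-membered ring of three carbons and three nitrogens, with a phenyl group on one ring carbon. That carbon is C6, bonded in the ring to N5 and to an unlabelled nitrogen. N5 is bonded to N8, and N8 to C4. C4 bears a hydrogen and is bonded to the remaining ring carbon, which also bears a hydrogen and closes the ring through the unlabelled nitrogen. The other reactant is the alkyne `[CH:9]#[C:7]C(C)=O`, with C7 and C9 at the two ends of its triple bond. C7 bears an acetyl group and C9 bears a hydrogen.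

On the right stand two molecules. The first, `CC(=O)[c:7]1[cH:9][cH:4]cn[c:6]1-c1ccccc1`, is a pyridine, a six-membered ring of five carbons and one nitrogen. Its ring runs from that nitrogen through C6, with the phenyl group, then C7, with the acetyl group, then C9 and C4, each with a hydrogen, and then the unlabelled carbon back to the nitrogen. C6, C4 and the two unlabelled ring atoms come from the triazine, and C7 and C9 come from the alkyne. C7-C9, a triple bond in the alkyne, is a ring bond of the pyridine as drawn. The second product, `[N:8]#[N:5]`, is dinitrogen, made of N5 and N8 joined by a triple bond.

Electronic energies in the gas phase are used throughout; reaction energies are differences between the separate, relaxed molecules of the two sides; both levels are run on one set of geometries, from B3LYP-D3(BJ)/def2-SVP. For this step the calculation gives a reaction energy of -96.6 kcal/mol at B3LYP-D3(BJ)/def2-SVP and of -96.9 kcal/mol at B3LYP-D3(BJ)/def2-TZVP; that is a shift of -0.3 kcal/mol. For this class (156 counted steps), the shift has its median at +1.0 kcal/mol; 0.0 kcal/mol to +1.7 kcal/mol holds eight of ten; this step is among those counted and lies under that span. For a further step in this class, add 1.0 kcal/mol to its reaction energy at B3LYP-D3(BJ)/def2-SVP to estimate the one at B3LYP-D3(BJ)/def2-TZVP, allowing 1.0 kcal/mol, as far as that span reaches from the median; what the margin covers is the shift's spread among the counted steps, not the error of either level. Worked on this step, -96.6 kcal/mol plus 1.0 kcal/mol makes -95.6 kcal/mol; the value computed at B3LYP-D3(BJ)/def2-TZVP is -96.9 kcal/mol, 1.3 kcal/mol away, outside the margin.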